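Bonds to make and break in `[CH2:6]=[O+:9][O-:3].CN(C)C(=O)[CH:2]=[CH2:8]>>CN(C)C(=O)[C@H:2]1[O:3][O:9][CH2:6][CH2:8]1`: C6-C8 and O3-C2 form, and no pair of atoms comes apart. As drawn, from left to right, this step is a 1,3-dipolar cycloaddition of a carbonyl oxide to an alkene.

On the left stand two separate molecules, each neutral overall. The carbonyl oxide is a chain of three heavy atoms, C6, O9 and O3. C6 is a methylene end, doubly bonded to O9, and O9 carries the formal positive charge. O3 is the terminal oxygen and carries the formal negative charge. In the alkene partner, C8 is the methylene end of the double bond. C2, the other alkene carbon, carries one hydrogen and the dimethylcarbamoyl group, a carbonyl carbon whose nitrogen bears two methyl groups. On the right stands one molecule, a five-membered ring of three carbons and two oxygens, with C2, O3, O9, C6 and C8 in that order round it. C6-O9 drops to a single bond. C8-C2 drops to a single bond. O9 and O3 have no formal charge on this side. C2 is a stereocentre in the product, drawn as one configuration, with hydrogen, O3, C8 and the dimethylcarbamoyl group as its four neighbours.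

The energies are electronic, in the gas phase; the geometries come from B3LYP-D3(BJ)/def2-SVP and stay the same at both levels; a reaction energy is the difference between the separate, relaxed molecules of the two sides. This step's reaction energy is -68.8 kcal/mol at B3LYP-D3(BJ)/def2-SVP and -61.4 kcal/mol at B3LYP-D3(BJ)/def2-TZVP: the reaction energy shifts by +7.4 kcal/mol. Among the 241 steps counted for this class, the same change of level shifts the reaction energy by +7.1 kcal/mol in the median, by +6.5 kcal/mol to +8.1 kcal/mol in eight of ten; this step is among those counted and lies inside that span. With a further step of this class in hand, its reaction energy at B3LYP-D3(BJ)/def2-SVP plus 7.1 kcal/mol stands for the one at B3LYP-D3(BJ)/def2-TZVP; the margin is 1.0 kcal/mol, as far as that span reaches from the median; the margin tells how well the one level can stand in for the other in this class, not how accurate either is. This step by the rule: -68.8 kcal/mol plus 7.1 kcal/mol comes to -61.7 kcal/mol, against -61.4 kcal/mol at B3LYP-D3(BJ)/def2-TZVP, a gap of 0.3 kcal/mol, inside the margin. This step's reaction energy is better taken from ωB97M-V/def2-TZVP, which on the same geometries gives -72.0 kcal/mol.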